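`CC(=O)[N-:4][N+:6](C)=[CH2:9].C[C:7]#[CH:8]`

Start with what stays fixed in both reactions. One partner is `[CH2:9]=[N+:6](C)[N-:4]C(C)=O`, with an acetyl group on N4, a methyl group on N6 and a methylene end, C9. The other partner is an alkyne with its triple bond C7-C8 at the end of the chain, and C8 carries the hydrogen. Here is the labelled reaction of the first case: `CC(=O)[N-:4][N+:6](C)=[CH2:9].C[C:7]#[CH:8]>>CC(=O)[N:4]1[N:6](C)[CH2:9][C:7](C)=[CH:8]1`. Read the labels and you see what has to happen. Two bonds form, C9-C7 and N4-C8, while C9-N6 drops to a single bond and C7-C8 drops from a triple to a double bond. What comes out of either reaction is a five-membered ring holding both nitrogens.

Now, what is changed? One group, on C7. In `[CH:8]#[C:7]C` that carbon carries a methyl group, and in `[CH:8]#[C:7]COC` it carries a methoxymethyl group. Where does the group sit relative to the reacting atoms? Directly on an atom that gains a bond, as C7 is one end of C9-C7. The oxygen of the methoxymethyl group is separated from C7 by one methylene carbon.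

You now have questions to ask. Does the swap touch the barrier? Does it touch the place where the reaction ends?

Take the barrier to begin with, and note the convention: unless something else is named, an energy here is an electronic energy at ωB97M-V/def2-TZVP on geometries from B3LYP-D3(BJ)/def2-SVP in the gas phase, and a barrier is counted from the separated molecules. What does the swap do? In the calculation, from the methyl member to the methoxymethyl member the barrier in electronic energy above the separated molecules at ωB97M-V/def2-TZVP//B3LYP-D3(BJ)/def2-SVP in the gas phase goes down by 3.1 kcal/mol, from 12.6 kcal/mol to 9.5 kcal/mol.

Now look at the two transition states, side by side. You need one more convention for that: by bond order is meant the Wiberg bond order in the IAO basis, by charge the IAO charge, at B3LYP-D3(BJ)/def2-SVP. Where on the path do they lie? The transition state is early in both members.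

The group stands on C7. The bond to ask about next is C9-C7. Has it come as far in one member as in the other? And what about N4-C8, at the other end of the alkyne, and the charges on the atoms at the ends of those two bonds? The two members are about the same in the share of its change in bond order that C9-C7 has made, the share of its change in bond order that N4-C8 has made, the charge on C9, the charge on N4 and the charge on C8, all at the transition state.

One reacting atom stands outside that list: C7, the carbon carrying the group. What charge sits there? The charge on C7 at the transition state of the methyl member, -0.05 e, is more positive than that at the transition state of the methoxymethyl member, -0.09 e.

Follow each step on to its ring product. Where does it end? The reaction energy in electronic energy between the separate, relaxed molecules of the two sides at ωB97M-V/def2-TZVP//B3LYP-D3(BJ)/def2-SVP in the gas phase for the methyl member, -61.9 kcal/mol, is higher than that for the methoxymethyl member, -65.4 kcal/mol.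

Last, return to the barriers and read them once again, this time as the geometry calculation has them. How far does the effect hang on the method? The barrier in electronic energy above the separated molecules at B3LYP-D3(BJ)/def2-SVP in the gas phase for the methyl member, 8.7 kcal/mol, is higher than that for the methoxymethyl member, 5.5 kcal/mol.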